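Student: Which bonds change in `C/[N:1]=[CH:2]\[C@@:3](C)(O)[NH2:5]>>C[N:1]1[C@H:2]([NH2:5])[C@:3]1(C)O`, and how high is the barrier of this step?

Tutor: Begin with what sits on the reacting atoms as drawn. The reactant is an open chain with one carbon-nitrogen double bond, between N1 and C2. Besides that double bond, N1 carries a methyl group. C2 carries one hydrogen and is joined to C3. C3 has four substituents and no hydrogen: C2, a methyl group, a hydroxyl group and the amino group, which is attached through N5. The amino group and the hydroxyl group therefore share one carbon, and that carbon stands next to the imine carbon C2. Both molecules are drawn neutral.

What is called its class here: steps of two public data sets, computed anew, whose bonds form, break and change in order between the same elements and in the same pattern as this one's.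

Now follow the atoms through the step. The amino nitrogen N5 changes carbon: C3-N5 breaks and N5-C2 forms, and N5 keeps its two hydrogens. In the same step, C3-N1 forms and C2-N1 drops to a single bond. At the saddle point the reacting atoms form a ring of four atoms. Every other bond stays as drawn: the methyl group on N1, the hydrogen on C2, and the methyl and hydroxyl groups on C3 remain on those atoms. What is new in the product is a three-membered ring of N1, C2 and C3, with the amino group now on C2. Both ring carbons are drawn as stereocentres in the product.

Both barriers are electronic energies in the gas phase, counted from the minimum at the reactant end of the path, on geometries from B3LYP-D3(BJ)/def2-SVP. Between B3LYP/def2-SVP and B3LYP-D3(BJ)/def2-SVP this step's barrier moves by +0.2 kcal/mol: from 66.0 kcal/mol to 66.2 kcal/mol. Eight of ten of the 101 steps of its class computed alike show a move between -1.7 kcal/mol and +0.2 kcal/mol, with a median of -0.6 kcal/mol: this step lies at the upper edge of that span. In eight of ten or more of these steps the class's median, added to the barrier at B3LYP/def2-SVP, gave the barrier at B3LYP-D3(BJ)/def2-SVP to within 1.1 kcal/mol: on a next step of the class computed alike allow for that much. This step's own sum, 65.4 kcal/mol, misses its barrier at B3LYP-D3(BJ)/def2-SVP by 0.8 kcal/mol: within the allowance; taken as it is, the barrier at B3LYP/def2-SVP misses that at B3LYP-D3(BJ)/def2-SVP by 0.2 kcal/mol; this step is itself among the 101 steps counted.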